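In `C/[C:3](C[C:4](=O)[OH:7])=[CH:9]/N>>C[C:3]1([CH:9](N)[OH:7])C[C:4]1=O`, C4-C3 forms, C9-O7 forms and C4-O7 breaks. What changes in this step is this: a carbon-carbon bond forms, a carbon-oxygen bond forms, a carbon-oxygen bond breaks and a carbon-carbon double bond becomes a single bond; the class of this step holds steps that start from one molecule, taken from a public data set and computed anew, that share one pattern of such changes with it. Of a structure only the changing bonds, and which of them have an atom in common, decide on membership; 10 non-hydrogen atoms is the largest member's size. The reactant is an open-chain carboxylic acid, a single molecule with no formal charge on any atom. C4 is its carboxyl carbon, bearing a doubly bonded oxygen and the hydroxyl oxygen O7. A methylene group links C4 to C3. C3 carries a methyl group and is doubly bonded to C9, and C9 carries an amino group and one hydrogen. In the drawing, O7 and C9 stand at the two ends of a chain of five atoms: O7, C4, the methylene carbon, C3 and C9. C3-C9 drops to a single bond in this step. At the saddle point the reacting atoms C3, C4, O7 and C9 form a ring of four atoms. The product is a cyclopropanone, whose new ring of three carbons holds C3, C4 and the methylene carbon, with C4 as the ketone carbon. C3 now has four carbon neighbours, and C9, outside the ring, bears the amino group, the hydroxyl group of O7 and one hydrogen. The geometries come from B3LYP-D3(BJ)/def2-SVP; the barriers, electronic energies in the gas phase, count from the minimum at the reactant end of the path. 79.7 kcal/mol at M06-2X/def2-TZVP, 77.5 kcal/mol at ωB97M-V/def2-TZVP: this step's barrier moves by -2.2 kcal/mol between the two. That move has a median of -2.7 kcal/mol in its class (125 steps computed alike) and runs from -3.8 kcal/mol to -1.8 kcal/mol in eight of ten: this step lies inside that span. Take the barrier at M06-2X/def2-TZVP of a next step computed alike and add the median of its class; the barrier at ωB97M-V/def2-TZVP should lie within 1.1 kcal/mol of that: in the class itself that held for eight of ten or more of the steps. Taken as it is, this step's barrier at M06-2X/def2-TZVP misses the one at ωB97M-V/def2-TZVP by 2.2 kcal/mol; the class's median added gives a sum of 77.0 kcal/mol, 0.5 kcal/mol away: within the allowance. This step is itself among the 125 steps counted.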